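The reactant `C1CC1[C:4](/[CH:7]=[CH:3]\[CH:5]=[CH2:8])=[CH2:9]` is a chain of six reacting carbons: C9, C4, C7, C3, C5 and C8. A cyclopropyl group sits on C4. The two ends, C9 and C8, are methylene carbons, and C7, C3 and C5 each carry one hydrogen. The middle double bond, C3-C7, is drawn with its two chain arms on the same side.

What has to change to reach `C1CC1[C:4]1=[CH:7][CH:3]=[CH:5][CH2:8][CH2:9]1`? C8-C9 forms, and with it a six-membered ring closes. C8-C5, C3-C7 and C4-C9 each drop to a single bond. C5-C3 and C7-C4 each rise to a double bond. The cyclopropyl group stays on C4 and its three-membered ring is drawn the same on both sides.

At which level were the structures found, and how are the energies counted? The convention is this: barriers are counted from the reactant at its lowest located minimum; unless something else is named they are given in electronic energy, in the gas phase, at B3LYP-D3(BJ)/def2-SVP. Every other level named below is a single point on those optimised structures.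

What does leaving out the dispersion term and taking the other small basis set do to the barrier? In the calculation, going from B3LYP-D3(BJ)/def2-SVP to B3LYP/6-31G(d)//B3LYP-D3(BJ)/def2-SVP, in electronic energy in the gas phase, raises the barrier, counted from the reactant at its lowest located minimum, by 1.4 kcal/mol.

And with the dispersion term kept, in that same basis set? Here going from B3LYP-D3(BJ)/def2-SVP to B3LYP-D3(BJ)/6-31G(d)//B3LYP-D3(BJ)/def2-SVP, in electronic energy in the gas phase, moves the barrier, counted from the reactant at its lowest located minimum, by 0.1 kcal/mol, which counts as about the same.

What of the triple-zeta basis set? For this saddle point, going from B3LYP-D3(BJ)/def2-SVP to B3LYP-D3(BJ)/def2-TZVP//B3LYP-D3(BJ)/def2-SVP, in electronic energy in the gas phase, moves the barrier, counted from the reactant at its lowest located minimum, by 0.9 kcal/mol, which counts as about the same.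

Two further levels remain. For one of them, going from B3LYP-D3(BJ)/def2-SVP to M06-2X/6-311+G(d,p)//B3LYP-D3(BJ)/def2-SVP, in electronic energy in the gas phase, raises the barrier, counted from the reactant at its lowest located minimum, by 2.0 kcal/mol. For the other, going from B3LYP-D3(BJ)/def2-SVP to ωB97X-D/def2-SVP//B3LYP-D3(BJ)/def2-SVP, in electronic energy in the gas phase, raises the barrier, counted from the reactant at its lowest located minimum, by 1.6 kcal/mol.

How high, then, is the barrier itself at each of these levels? The ring closure has a 25.9 kcal/mol barrier in electronic energy above the reactant at its lowest located minimum at B3LYP-D3(BJ)/def2-SVP in the gas phase. The single points then give a 27.4 kcal/mol barrier in electronic energy above the reactant at its lowest located minimum at B3LYP/6-31G(d)//B3LYP-D3(BJ)/def2-SVP in the gas phase. Next comes a 26.1 kcal/mol barrier in electronic energy above the reactant at its lowest located minimum at B3LYP-D3(BJ)/6-31G(d)//B3LYP-D3(BJ)/def2-SVP in the gas phase. The triple-zeta single point yields a 26.8 kcal/mol barrier in electronic energy above the reactant at its lowest located minimum at B3LYP-D3(BJ)/def2-TZVP//B3LYP-D3(BJ)/def2-SVP in the gas phase. The remaining two levels bring a 28.0 kcal/mol barrier in electronic energy above the reactant at its lowest located minimum at M06-2X/6-311+G(d,p)//B3LYP-D3(BJ)/def2-SVP in the gas phase and a 27.5 kcal/mol barrier in electronic energy above the reactant at its lowest located minimum at ωB97X-D/def2-SVP//B3LYP-D3(BJ)/def2-SVP in the gas phase.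

Where does the product lie against the reactant? The optimised minima show a -20.2 kcal/mol reaction energy in electronic energy between the separate, relaxed molecules of the two sides at B3LYP-D3(BJ)/def2-SVP in the gas phase. In the same order of levels, the ring closure comes with a -19.2 kcal/mol reaction energy in electronic energy between the separate, relaxed molecules of the two sides at B3LYP/6-31G(d)//B3LYP-D3(BJ)/def2-SVP in the gas phase. Then there is a -19.8 kcal/mol reaction energy in electronic energy between the separate, relaxed molecules of the two sides at B3LYP-D3(BJ)/6-31G(d)//B3LYP-D3(BJ)/def2-SVP in the gas phase. After that stands a -16.9 kcal/mol reaction energy in electronic energy between the separate, relaxed molecules of the two sides at B3LYP-D3(BJ)/def2-TZVP//B3LYP-D3(BJ)/def2-SVP in the gas phase. The list ends with a -21.3 kcal/mol reaction energy in electronic energy between the separate, relaxed molecules of the two sides at M06-2X/6-311+G(d,p)//B3LYP-D3(BJ)/def2-SVP in the gas phase and a -25.5 kcal/mol reaction energy in electronic energy between the separate, relaxed molecules of the two sides at ωB97X-D/def2-SVP//B3LYP-D3(BJ)/def2-SVP in the gas phase.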